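Two bonds to make in `F/[CH:2]=[CH:4]/[CH:5]=[CH2:1].Fc1cc(F)cc(C[CH:6]=[O:9])c1>>Fc1cc(F)cc(C[C@@H:6]2[C@@H:2](F)[CH:4]=[CH:5][CH2:1][O:9]2)c1`: C2-C6 and C1-O9. No bond breaks outright. C6-O9 drops to a single bond. C2-C4 drops to a single bond. C5-C1 drops to a single bond. C4-C5 rises to a double bond. The step drawn here, read from left to right, is a hetero-Diels-Alder reaction of a diene with a heterodienophile.

I read the product next. C6 carries the methylene group that leads to the difluorophenyl ring. C2 keeps its fluorine. O9, C6, C2, C4, C5 and C1 close a ring of six atoms in the product, and the double bond of that ring is C4-C5.

Now the structures behind the energies. The saddle point and the minima on both sides come from an optimisation at B3LYP-D3(BJ)/def2-SVP. At the saddle point the reacting atoms form a ring of six atoms, and the shape is exo. Every other level I use here is a single point on those structures.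

I have three questions. How high is the barrier? What is the reaction energy? How far apart do the levels put these two numbers?

One convention comes now: unless something else is named, an energy here is an electronic energy at B3LYP-D3(BJ)/def2-SVP in the gas phase and a barrier is counted from the separated molecules. I start where the structures came from. The calculation gives a barrier that comes to 18.0 kcal/mol in electronic energy above the separated molecules at B3LYP-D3(BJ)/def2-SVP in the gas phase. For the whole step I write down a reaction energy of -29.0 kcal/mol in electronic energy between the separate, relaxed molecules of the two sides at B3LYP-D3(BJ)/def2-SVP in the gas phase.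

I take B3LYP/6-31G(d) next. What does the saddle point cost there? I find a barrier that comes to 26.2 kcal/mol in electronic energy above the separated molecules at B3LYP/6-31G(d)//B3LYP-D3(BJ)/def2-SVP in the gas phase. And the two ends of the step? They differ by a reaction energy of -22.1 kcal/mol in electronic energy between the separate, relaxed molecules of the two sides at B3LYP/6-31G(d)//B3LYP-D3(BJ)/def2-SVP in the gas phase. How does that barrier stand against my starting level? With B3LYP-D3(BJ)/def2-SVP as the reference, B3LYP/6-31G(d)//B3LYP-D3(BJ)/def2-SVP gives a barrier, counted from the separated molecules, that is 8.2 kcal/mol higher, in electronic energy in the gas phase.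

On to another functional, PBE0-D3(BJ)/def2-SVP. Here I note a barrier that comes to 16.5 kcal/mol in electronic energy above the separated molecules at PBE0-D3(BJ)/def2-SVP//B3LYP-D3(BJ)/def2-SVP in the gas phase. The step as a whole comes with a reaction energy of -36.7 kcal/mol in electronic energy between the separate, relaxed molecules of the two sides at PBE0-D3(BJ)/def2-SVP//B3LYP-D3(BJ)/def2-SVP in the gas phase. I place this barrier beside my starting level. With B3LYP-D3(BJ)/def2-SVP as the reference, PBE0-D3(BJ)/def2-SVP//B3LYP-D3(BJ)/def2-SVP gives a barrier, counted from the separated molecules, that is 1.5 kcal/mol lower, in electronic energy in the gas phase.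

Now I keep that functional and take a different basis set: PBE0-D3(BJ)/def2-TZVP. The saddle point now stands at a barrier that comes to 19.9 kcal/mol in electronic energy above the separated molecules at PBE0-D3(BJ)/def2-TZVP//B3LYP-D3(BJ)/def2-SVP in the gas phase. The two ends differ by a reaction energy of -31.7 kcal/mol in electronic energy between the separate, relaxed molecules of the two sides at PBE0-D3(BJ)/def2-TZVP//B3LYP-D3(BJ)/def2-SVP in the gas phase. Again I set the barrier beside my starting level. With B3LYP-D3(BJ)/def2-SVP as the reference, PBE0-D3(BJ)/def2-TZVP//B3LYP-D3(BJ)/def2-SVP gives a barrier, counted from the separated molecules, that is 1.9 kcal/mol higher, in electronic energy in the gas phase.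

One level remains: ωB97M-V/def2-TZVP. I note a barrier that comes to 24.4 kcal/mol in electronic energy above the separated molecules at ωB97M-V/def2-TZVP//B3LYP-D3(BJ)/def2-SVP in the gas phase. For the whole step I note a reaction energy of -30.3 kcal/mol in electronic energy between the separate, relaxed molecules of the two sides at ωB97M-V/def2-TZVP//B3LYP-D3(BJ)/def2-SVP in the gas phase. One last comparison with my starting level closes the round. With B3LYP-D3(BJ)/def2-SVP as the reference, ωB97M-V/def2-TZVP//B3LYP-D3(BJ)/def2-SVP gives a barrier, counted from the separated molecules, that is 6.4 kcal/mol higher, in electronic energy in the gas phase.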